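On the left of `FC(F)[C:4]#[N+:5][S-:9].C1CC[C:2](=[O:1])C1>>FC(F)[C:4]1=[N:5][S:9][O:1][C:2]12CCCC2`, a difluoromethyl group sits on C4 of the nitrile sulfide, and C2 is the carbonyl carbon of cyclopentanone, flanked by two ring methylene groups. The step drawn here, read from left to right, is a 1,3-dipolar cycloaddition of a nitrile sulfide to a carbonyl group. This way round is one of two ways in which these two partners could add; calculation alone does not settle which way such partners take in an experiment. In the nitrile sulfide, C4 is triple-bonded to N5, which bears the formal positive charge, and N5 is bonded to the terminal S9, which bears the formal negative charge. In the ketone, O1 is doubly bonded to C2. The right side holds one molecule with no formal charges and two five-membered rings that share C2. One ring is the carbon ring of the ketone; the other runs through C2, C4, N5, S9 and O1. Two bonds form: C4-C2 joins the carbon end of the nitrile sulfide to the carbonyl carbon, and S9-O1 joins its sulfur end to the carbonyl oxygen. C4-N5, triple on the left, is a double bond on the right, and C2-O1 drops to a single bond. C2 has three neighbours on the left and four on the right, all held by single bonds. C4 has two neighbours on the left and three on the right. The geometries come from B3LYP-D3(BJ)/def2-SVP and stay the same at both levels; each reaction energy is taken between the separate, relaxed molecules of the two sides; all energies are electronic energies in the gas phase. At B3LYP-D3(BJ)/def2-SVP this step's reaction energy is -20.9 kcal/mol; at ωB97M-V/def2-TZVP it is -31.4 kcal/mol; the shift is -10.5 kcal/mol. In this class, with 63 steps counted, the median shift is -8.3 kcal/mol and eight of ten fall between -10.0 kcal/mol and -6.9 kcal/mol; this step is not among those counted; it lies under that span. For a further step in this class, the reaction energy at ωB97M-V/def2-TZVP is estimated as the one at B3LYP-D3(BJ)/def2-SVP less 8.3 kcal/mol, usually to within 1.7 kcal/mol, that span's farthest reach from its median; the margin is on the shift between the two levels alone, not on how accurate either level is. For this step the rule yields -20.9 kcal/mol less 8.3 kcal/mol, that is -29.2 kcal/mol, where ωB97M-V/def2-TZVP gives -31.4 kcal/mol, 2.2 kcal/mol away, outside the margin.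

How often such an estimate holds was counted on some computed cases of the class; for further cases it may hold less often.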